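The bonds to be made and broken are read from the labelled reaction `COC[C:8](COC)=[S+:4][O-:9].C[C:7]#[C:1]Br>>COC[C:8]1(COC)[S:4][O:9][C:1](Br)=[C:7]1C`: C8-C7 and O9-C1 are made, and none is broken outright. As drawn, from left to right, this step is a 1,3-dipolar cycloaddition of a sulfine (a thiocarbonyl oxide) to an alkyne. The sulfine `COC[C:8](COC)=[S+:4][O-:9]` carries its three reacting atoms in a row: C8 is double-bonded to S4, and S4 is single-bonded to O9. S4 bears a formal positive charge and O9 a formal negative charge. C8 bears two identical methoxymethyl groups, each joined to it through its methylene carbon, and it carries no hydrogen. The alkyne `C[C:7]#[C:1]Br` offers the triple bond C7-C1. C7 bears a methyl group and C1 a bromine atom, so the two ends of the triple bond differ. The new bond C8-C7 joins the carbon end of the sulfine to the methyl-bearing alkyne carbon, and the new bond O9-C1 joins its oxygen end to the bromine-bearing alkyne carbon. In the same step C8-S4 drops to a single bond and C7-C1 drops to a double bond. S4-O9 is drawn as a single bond on both sides of the reaction. At the saddle point the reacting atoms form a ring of five atoms. The product `COC[C:8]1(COC)[S:4][O:9][C:1](Br)=[C:7]1C` is neutral as drawn and holds a new five-membered ring, closed through C8, S4, O9, C1 and C7; C8 now has four single bonds, two of them to its methoxymethyl groups, and the ring's carbon-carbon double bond carries the methyl group on C7 and the bromine atom on C1. Counted from the separated molecules: electronic energies, gas phase, geometries from B3LYP-D3(BJ)/def2-SVP throughout. +10.5 kcal/mol: by so much this step's barrier moves from B3LYP-D3(BJ)/def2-SVP, 12.4 kcal/mol, to ωB97M-V/def2-TZVP, 22.9 kcal/mol. Over 511 steps of the class, computed alike, that change has a median of +10.6 kcal/mol; its middle eight tenths run from +9.5 kcal/mol to +11.7 kcal/mol: this step lies inside that span. In eight of ten or more of these steps the class's median, added to the barrier at B3LYP-D3(BJ)/def2-SVP, gave the barrier at ωB97M-V/def2-TZVP to within 1.1 kcal/mol: on a next step of the class computed alike allow for that much. Held against this step: the sum, 23.0 kcal/mol, lies 0.1 kcal/mol from the barrier at ωB97M-V/def2-TZVP, 22.9 kcal/mol: inside the allowance.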